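`Cl[C:7]([CH:4]=[C:5]=[O:3])=[O:1].Fc1cc(F)cc([CH:2]=[O:6])c1>>Fc1cc(F)cc([C@@H:2]2[O:1][C:7](Cl)=[CH:4][C:5](=[O:3])[O:6]2)c1`

`C[C:7](=[O:1])[CH:4]=[C:5]=[O:3].Fc1cc(F)cc([CH:2]=[O:6])c1>>C[C:7]1=[CH:4][C:5](=[O:3])[O:6][C@@H:2](c2cc(F)cc(F)c2)[O:1]1`

Taken from left to right as drawn, the one reaction is a [4+2] cycloaddition of an alpha-oxoketene with a carbonyl compound to a 1,3-dioxin-4-one and so is the other.

The single change between the two structures is the group on C7: a chlorine atom in the chloro member, a methyl group in the methyl member. On the left-hand side of each reaction stand two molecules. One is the alpha-oxoketene, in which O3 is doubly bonded to C5, C5 doubly bonded to C4, C4 singly bonded to C7, and C7 doubly bonded to O1. The other is an aromatic aldehyde with two fluorine atoms on its ring, and its carbonyl group consists of C2 and O6. On the right-hand side stands one molecule, with a six-membered ring running through C2, O1, C7, C4, C5 and O6.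

The right-hand side has two new bonds, O1-C2 and C5-O6. O1-C7, C4-C5 and C2-O6 each drop to a single bond, and C7-C4 rises to a double bond. No pair of bonded atoms on the left-hand side is parted on the right-hand side.

The changed group stands directly on C7, an atom whose bonds to O1 and C4 both change. On the left-hand side, C7 is a carbonyl carbon outside any ring; on the right-hand side, it is a ring atom. O1, one end of the new bond O1-C2, is bonded to C7. C4 stands between C7 and C5, one end of the new bond C5-O6.

Which member has the lower, that is the more negative, reaction energy is said only for differences above 1.0 kcal/mol; the structures of reactants and products were optimised once, in the gas phase, and both media use them; one definition serves both members: right-hand side less left-hand side, taken between the separate, relaxed molecules of the two sides; the reaction energies compared are electronic ones, from the single level B3LYP-D3(BJ)/def2-SVP.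

Taken in the gas phase, the reaction energy is -16.9 kcal/mol in the chloro member's case and -28.8 kcal/mol in the methyl member's: a difference of 11.9 kcal/mol, and the methyl member lies lower.

In a conductor-like polarizable continuum model of toluene, -15.8 kcal/mol is computed as the reaction energy of the chloro member, -27.8 kcal/mol as that of the methyl member; the methyl member's reaction energy is the lower of the two, by 12.0 kcal/mol.

The methyl member's reaction energy less the chloro member's equals the energy of an exchange on paper, in which the methyl member's reaction runs forwards and the chloro member's backwards.

Between the gas phase and the conductor-like model of toluene the shifts in reaction energy are +1.1 kcal/mol for the chloro member, +1.0 kcal/mol for the methyl member: the difference goes from -11.9 kcal/mol to -12.0 kcal/mol, a change of 0.1 kcal/mol.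

In this class, where 824 pairs of 468 reactions are counted, a pair's difference changes by a median of 0.3 kcal/mol, against 0.9 kcal/mol for a reaction energy alone, both as sizes; in eight pairs out of ten the change is 0.6 kcal/mol or less; a lower member is named in the gas phase in 551 pairs; in the conductor-like model of toluene that member stays lower in 524, gives way in none, and the call is too close in 27; this pair was itself counted.

If the pair is a new one of this class, carry the difference in the gas phase over unchanged; eight times out of ten the difference in the conductor-like model of toluene lies within 0.6 kcal/mol of that; in 524 of the 551 ranked pairs the lower member stays the same; single reaction energies are shifted at least twice as much, 0.9 kcal/mol against 0.3 kcal/mol in the median; the counts compare one setting with the other and give no verdict on the continuum model.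

This pair: a change of 0.1 kcal/mol in the difference, within the 0.6 kcal/mol that covers eight pairs in ten; the methyl member stays the lower member, in the gas phase and in the conductor-like model of toluene.

How often such an estimate holds was counted on some computed cases of the class; for further cases it may hold less often.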